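`COC(=O)[C:5](C#N)=[N+:3]=[N-:1].COC(=O)[CH:8]=[CH2:9]`

Five atoms carry every change in this step: N1, N3 and C5 on one molecule, C8 and C9 on the other, and at the saddle point they make up a ring of five. To fix the names, partner A is `COC(=O)[C:5](C#N)=[N+:3]=[N-:1]`, which bears N1, N3 and C5, and partner B is `[CH2:9]=[CH:8]C(=O)OC`, which bears C8 and C9. The drawn structures say what has to happen. C5-C9 forms and N1-C8 forms. C5-N3, drawn double, drops to a single bond, and so does C9-C8. What sits on these atoms? C5 bears a cyano group and a methyl ester group; C8 bears a methyl ester group; C9 is a plain methylene end.

Drawings give no distances. How close have the two molecules come at the saddle point? The optimised structure has lengths of 2.14 Å for C5-C9 and 2.20 Å for N1-C8 at the transition state. For scale, the finished ring has C5-C9 measuring 1.53 Å at the product end of the path and N1-C8 measuring 1.49 Å.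

Lengths alone do not tell how much bonding is there. For that a convention is needed: charges are IAO charges and bond orders are Wiberg bond orders in the IAO basis, at B3LYP-D3(BJ)/def2-SVP. With it, the bond order of C5-C9 at the transition state, 0.40, is larger than that of N1-C8, 0.33. How far is that on the way to the product? In the calculation, the two forming bonds have made 38% of their change in bond order on average at the transition state. As for its place between the two ends, the transition state is early. Does the path pause anywhere between them? By the computed path, the path has a single stage.

Which molecule hands electrons to which? The frontier orbitals are what has to be known, and the gap from the HOMO of partner B to the LUMO of partner A at B3LYP-D3(BJ)/def2-SVP, 4.7 eV, is smaller than the gap from the HOMO of partner A to the LUMO of partner B at B3LYP-D3(BJ)/def2-SVP, 6.0 eV.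

Now the energies, and again a convention comes beforehand: unless something else is named, an energy here is an electronic energy at ωB97M-V/def2-TZVP on geometries from B3LYP-D3(BJ)/def2-SVP in the gas phase, and a barrier is counted from the complex of the two partners. What does it cost to bend each molecule into its saddle-point shape? The decomposition shows that the electronic distortion energy of partner B at B3LYP-D3(BJ)/def2-SVP in the gas phase, 7.8 kcal/mol, is smaller than that of partner A, 25.1 kcal/mol. What comes back when the bent molecules meet is an electronic interaction energy of -19.2 kcal/mol between the two distorted partners at the transition state at B3LYP-D3(BJ)/def2-SVP in the gas phase.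

How high is the climb itself? The saddle point stands as a 25.9 kcal/mol barrier in electronic energy above the complex of the two partners at ωB97M-V/def2-TZVP//B3LYP-D3(BJ)/def2-SVP in the gas phase. Where does the step end? The ring closure finishes with a -18.8 kcal/mol reaction energy in electronic energy between the minima at the two ends of the path at ωB97M-V/def2-TZVP//B3LYP-D3(BJ)/def2-SVP in the gas phase.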